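Which bonds between labelled atoms have to be made and broken in `Fc1cccc(/[N:8]=[CH:4]/[CH:2]=[N+:1]=[N-:9])c1>>Fc1cccc(-[n:8]2[n:9][n:1][cH:2][cH:4]2)c1`? The step drawn here, read from left to right, is a ring closure of an alpha-diazoimine to a 1,2,3-triazole. N8-N9 is the one bond drawn as forming, and no bond is drawn as breaking. In the reactant, N8 is the imine nitrogen: it carries a phenyl ring with fluorine meta to the point of attachment and stands double-bonded to C4. C4 bears one hydrogen and is joined by a single bond to C2, which bears one hydrogen as well and is the carbon of the diazo group. That group runs from C2 to N1, with a formal positive charge, and ends in N9, with a formal negative charge, so the two ends of the chain N8, C4, C2, N1, N9 are the atoms to be joined. N8-C4 and C2-N1 each drop to a single bond, and C4-C2 rises to a double bond. The new bond closes a five-membered ring of N8, C4, C2, N1 and N9; the formal charges are gone, and N8 now bears the aryl ring, C4 and N9 through three single bonds. Barriers from the reactant at its lowest located minimum, in electronic energy, in the gas phase, on geometries optimised at B3LYP-D3(BJ)/def2-SVP. Between B3LYP-D3(BJ)/def2-SVP and B3LYP-D3(BJ)/def2-TZVP this step's barrier moves by +1.3 kcal/mol: from 7.5 kcal/mol to 8.8 kcal/mol. Over 80 steps of the class, computed alike, that change has a median of +1.0 kcal/mol; its middle eight tenths run from +0.5 kcal/mol to +1.3 kcal/mol: this step lies at the upper edge of that span. Take the barrier at B3LYP-D3(BJ)/def2-SVP of a next step computed alike and add the median of its class; the barrier at B3LYP-D3(BJ)/def2-TZVP should lie within 0.5 kcal/mol of that: eight of ten or more of the counted steps lay inside. Left as it stands, this step's 7.5 kcal/mol at B3LYP-D3(BJ)/def2-SVP lies 1.3 kcal/mol from its barrier at B3LYP-D3(BJ)/def2-TZVP; the sum with the median, 8.5 kcal/mol, is 0.3 kcal/mol off, within the allowance. The 80 steps counted do not include this step.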